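I begin with the drawing: `CN(S(=O)(=O)c1c(F)c(F)c(F)c(F)c1F)[CH2:3][C:7]([N:1]([CH2:5]C1CC1)[c:6]1cc(O)c(C(=O)O)c[cH:2]1)=[O:4]`. I start at the far end, on the pentafluorophenyl ring. Fluorine fills every ring position except the carbon that holds the sulfonyl group. I follow the sulfur to a sulfonamide nitrogen, which carries a methyl group. That nitrogen also holds C3, a methylene. I step along C3-C7 and reach the carbonyl carbon, with O4 on it. Next comes N1, the amide nitrogen. It holds C5, a methylene capped by a cyclopropyl ring. It also holds C6, a carbon of the second aromatic ring. I look around that ring. C2 is a neighbour of C6. The carbon opposite C6 bears the carboxylic acid, and the hydroxy group sits next to the acid, on the side away from C2.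

No bond forms or breaks: this is a turn around the carbon-nitrogen bond in an N-aryl amide. I now have the atoms to watch: O4 and C3 on C7, then C5 and C6 on N1. The drawing leaves me questions. Which group faces O4, and does that change? How far round does the bond go? Does C7-N1 stretch on the way? Does N1 stay in plane or fold? Does the aromatic ring stay still? What does the trip cost?

A neural network potential named OrbMol v2 provided energies and coordinates. I take the shape first. C5 and C6 trade places: C5 is on the side of O4 at the outset, C6 at the finish. At the top the dihedral angle O4-C7-N1-C5 comes to 95°; it is about 0° at the outset and about -175° at the finish. The dihedral angle O4-C7-N1-C6 is about 170° at the outset, -76° at the top and about 5° at the finish. At the outset C7-N1 is 1.36 Å, at the top 1.43 Å, at the finish 1.37 Å. The sum of the three bond angles at N1 is 359° at the outset, about 360° at the top and 360° at the finish. C7-C3 is 1.51 Å at the top, against 1.53 Å at the outset and 1.53 Å at the finish. N1-C6 turns as well on the way. At the top the departure from flat about N1-C6 comes to about 0°; it is about 70° at the outset and about 50° at the finish.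

Now I turn to the energies. The potential was trained to match ωB97M-V in def2-TZVPD. I keep my eye on the scale. Gas-phase electronic energy is meant, measured from the first minimum. I read a climb of 13.6 kcal/mol to the saddle point. The path started from a single initial conformer. The step ends 4.3 kcal/mol above its start. I also note 9.3 kcal/mol for the reverse step. Just one of the two ways over the top was calculated.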